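`C=[C:9]([NH:4]C)[CH:1](N)[CH:6]=[CH2:5]`

The ring of atoms in which the bonds change holds six reacting atoms at the saddle point: C1, C9, N4, H4, C5 and C6. The step as drawn: `C=[C:9]([NH:4]C)[CH:1](N)[CH:6]=[CH2:5]>>N/[CH:1]=[CH:6]\[CH3:5].C=[C:9]=[N:4]C`. The bonds that change in this step: a carbon-hydrogen bond forms, a carbon-carbon bond breaks, a hydrogen-nitrogen bond breaks, a carbon-carbon single bond becomes a double bond, a carbon-nitrogen single bond becomes a double bond and a carbon-carbon double bond becomes a single bond; the members of its class, steps that start from one molecule, drawn from two public data sets and recomputed here, share this pattern. Of a structure only the changing bonds, and which of them have an atom in common, decide on membership; 10 non-hydrogen atoms is the largest member's size. The reactant is an open chain with C9-C1 as its central bond. C1 carries a hydrogen, a primary amino group and the vinyl group made of C6 and C5, with C5 as its methylene end. C9 carries a terminal methylene group and N4. N4 is a secondary amine nitrogen bearing a methyl group and H4. N4-H4 breaks and C5-H4 forms. C9-C1 breaks, and the one molecule becomes two. N4-C9 rises to a double bond, C1-C6 rises to a double bond, and C5-C6 drops to a single bond. One product is an aminopropene: C1 now bears the amino group, a hydrogen and the new double bond to C6, and C5 is a methyl group on C6, cis to the amino group as drawn. The other product is a ketenimine, with C9 doubly bonded to its methylene carbon and to N4, the nitrogen now bearing a methyl group alone. B3LYP-D3(BJ)/def2-SVP, gas phase, for energies, geometries and harmonic frequencies alike; in this class one molecule passes through the saddle point, and both barriers count from the minimum at the reactant end of the path. At absolute zero the vibrations still hold energy, the zero-point energy; its change up to the saddle point corrects the electronic barrier. With zero-point energy the barrier of this step reads 51.6 kcal/mol, in electronic energy 57.1 kcal/mol: they differ by the correction, -5.5 kcal/mol. 44 steps counted for the class: a median correction of -4.6 kcal/mol, four in five between -5.4 kcal/mol and -3.5 kcal/mol; this step's correction lies under that range. The rule to carry over: electronic barrier less 4.6 kcal/mol gives the barrier with zero-point energy, within 1.1 kcal/mol for at least four in five counted steps. For this step the median correction gives 52.5 kcal/mol, the computed barrier 51.6 kcal/mol: a gap of 0.9 kcal/mol, inside the margin; the margin is the longer of that range's two sides from the median, so a step beyond the end nearer the median can still lie inside it.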